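Look at the board, everyone: `CCC(=O)[C:7]1=[CH:8][C:9](=O)[C@H:4]1Cl>>CCC(=O)/[C:7]([CH:8]=[C:9]=O)=[CH:4]/Cl`. What sits on or next to the reacting atoms? In the reactant, C4 carries a chlorine and a hydrogen, C7 carries a propanoyl group, C8 carries a hydrogen, and C9 carries a carbonyl oxygen. How big is the ring? It has four atoms. Its one double bond joins C7 and C8, and C4 is drawn as a stereocentre. The step drawn here, read from left to right, is an electrocyclic ring opening of a cyclobutenone to a vinylketene.

Now read across to the product. Which bond is gone? C9-C4 breaks, and the ring is open. What do you have in its place? You have an open chain, with C4 at one end and C9 at the other. Are any new bonds formed between atoms that were unconnected? No, the new bonds on the product side are second bonds between atoms that were already neighbours. C9-C8 rises to a double bond, which gives C9 two double bonds, one to C8 and one to its oxygen: that is the ketene end. C7-C4 rises to a double bond, drawn with a fixed arrangement of its groups. C8-C7 drops to a single bond.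

Reaction energies are differences between the reactant and the product, each at its lowest located minimum; all energies are electronic energies in the gas phase; only the level of the energy changes: the geometries are those of B3LYP-D3(BJ)/def2-SVP. The reaction energy of this step is -11.1 kcal/mol at M06-2X/def2-TZVP, -8.5 kcal/mol at ωB97M-V/def2-TZVP: the reaction energy shifts by +2.6 kcal/mol. Within the class, over 919 counted steps, the shift has a median of +2.5 kcal/mol, eight of ten from +2.0 kcal/mol to +3.1 kcal/mol; among those counted, this step lies inside that span. For a further step of this class, the class's rule gives its reaction energy at ωB97M-V/def2-TZVP as the one at M06-2X/def2-TZVP plus 2.5 kcal/mol, give or take 0.6 kcal/mol, as far as that span reaches from the median; such a margin covers the move from one level to the other and says nothing of the error left at the second. For this step the rule yields -11.1 kcal/mol plus 2.5 kcal/mol, that is -8.6 kcal/mol, against -8.5 kcal/mol at ωB97M-V/def2-TZVP; the difference, 0.1 kcal/mol, is inside the margin.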